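What can be read off the drawing alone? The reactant `N#C[C:5](=O)[CH2:7][CH:8]=O` carries a cyano group and a carbonyl oxygen on C5. A methylene carbon, C7, joins C5 to the aldehyde carbon C8, and C8 bears its own oxygen and the hydrogen H8. The products are `O=[C:8]=[CH2:7]` and `N#C[CH:5]=O`. The hydrogen has to change its carbon: C8-H8 breaks and C5-H8 forms. The carbon chain has to part as well: C7-C5 breaks. The drawn products also show that C7-C8 rises to a double bond. The reacting atoms H8, C8, C7 and C5 make a ring of four atoms at the transition state.

What would one expect from that alone? The forecaster reasoned that a hydrogen passed between two carbons through so small a ring should cost a great deal of energy. It thought that the cyano group on C5 would help the carbon to accept the hydrogen, and that the oxygen on C8 would help the new cumulene, yet it expected neither to change the picture. The forecaster judged both fragments to be high in energy, so it expected a transition state that resembles the products. The forecaster argued that C8 would give up the hydrogen readily, while C5 would first have to pyramidalise to receive it, so the loosening of C8-H8 should come before the tightening of C5-H8. The forecaster pictured the hydrogen transfer as the main event up to the top, and it expected the final parting of C7-C5 afterward, as a second stage of one path.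

Two conventions have to be known before any number can be weighed. The first concerns the bonds: bond orders are Wiberg bond orders in the IAO basis. The second concerns the energies: energies are given in electronic energy at B3LYP-D3(BJ)/def2-SVP in the gas phase, unless something else is named, and a barrier is counted from the minimum at the reactant end of the path.

Where do the hydrogen and the two carbons stand at the top of the path? In the calculation, at 37% of the stretch of the path in which the bonds change the electronic energy at B3LYP-D3(BJ)/def2-SVP in the gas phase is 68.4 kcal/mol above the minimum at the reactant end of the path, with C5-H8 at 1.28 Å (bond order 0.60), C8-H8 at 1.75 Å (0.19), C7-C5 at 1.67 Å (0.73). This is the saddle point itself: the transition state lies at 37% of the stretch of the path in which the bonds change. On its position, the blind forecast that the transition state would be late does not hold: judged by how far the bond changes have come, the transition state is central.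

How high is that top? The path's own level yields a barrier of 68.4 kcal/mol in electronic energy above the minimum at the reactant end of the path at B3LYP-D3(BJ)/def2-SVP in the gas phase. A single-point energy on the same geometry gives a barrier of 69.4 kcal/mol in electronic energy above the minimum at the reactant end of the path at ωB97M-V/def2-TZVP//B3LYP-D3(BJ)/def2-SVP in the gas phase. Set against the first of these, the blind forecast of 60.0 kcal/mol for the barrier in electronic energy above the minimum at the reactant end of the path at B3LYP-D3(BJ)/def2-SVP in the gas phase lies 8.4 kcal/mol under the calculated value.

Which of the two bonds to hydrogen moves ahead of the other? Here C8-H8 is half changed at 26% of the stretch of the path in which the bonds change, and C5-H8 is half changed at 31% of that stretch. As to the sequence, the blind forecast that C8-H8 would change before C5-H8 along the path does not hold: along the path C8-H8 and C5-H8 change together.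

What of the carbon chain? For this bond the computed path shows that C7-C5 is half changed at 58% of the stretch of the path in which the bonds change. Beside the hydrogen transfer, along the path C7-C5 lags behind C8-H8, and along the path C7-C5 lags behind C5-H8.

What remains to be looked at beyond the top is the gap between C7 and C5, with the hydrogen on its new carbon. Further toward the product end, at 75% of the stretch of the path in which the bonds change the electronic energy at B3LYP-D3(BJ)/def2-SVP in the gas phase is 46.4 kcal/mol above the minimum at the reactant end of the path, with C5-H8 at 1.13 Å (bond order 0.86), C8-H8 at 2.24 Å (0.00), C7-C5 at 1.98 Å (0.33).

Does this lag divide the path into parts? The blind forecast that the path would run in two stages does not hold: the path has a single stage.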